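The bonds that have to be made in `COC(=O)[CH:5]=[N+:9]=[N-:6].CO[C:4]#[CH:8]>>COC(=O)[C@H:5]1[N:9]=[N:6][C:4](OC)=[CH:8]1` are C5-C8 and N6-C4, and none of the drawn bonds breaks. As drawn, from left to right, this step is a 1,3-dipolar cycloaddition of a diazo compound to an alkyne. The diazo compound `COC(=O)[CH:5]=[N+:9]=[N-:6]` is the methyl ester of diazoacetic acid: C5 carries one hydrogen and the ester group and is doubly bonded to N9, which bears the formal positive charge, while the terminal N6 bears the formal negative charge. The alkyne `[CH:8]#[C:4]OC` is methoxyacetylene, with a triple bond between C4 and C8; C4 carries the methoxy group through its oxygen, and C8 carries one hydrogen. C5-C8 joins the diazo carbon to the hydrogen-bearing end of the alkyne, and N6-C4 joins the terminal nitrogen to the methoxy-bearing end. C5-N9 drops to a single bond, and C8-C4 drops to a double bond. In the product `COC(=O)[C@@H:5]1[CH:8]=[C:4](OC)[N:6]=[N:9]1`, the ring of five atoms C5, N9, N6, C4 and C8 carries no formal charges, and C5, bonded to N9 and C8, is a stereocentre drawn in one configuration. All barriers rest on electronic energies from B3LYP-D3(BJ)/def2-SVP; a solvent model enters by single points alone, on the geometries optimised in the gas phase; barriers are heights above the separated molecules. The barrier of this step is 17.5 kcal/mol in a conductor-like polarizable continuum model of acetonitrile, 16.3 kcal/mol in the SMD (solvation model based on density) continuum model of acetonitrile: a change of -1.2 kcal/mol. In the class as counted, 520 steps, the same change of model shifts the barrier by -0.8 kcal/mol in the median, and by -1.3 kcal/mol to -0.2 kcal/mol in eight of ten; this step, itself counted, lies within that span. When a further step of the class is taken up, the estimate of the barrier in the SMD model of acetonitrile is the value in the conductor-like model of acetonitrile less 0.8 kcal/mol; the margin that goes with the estimate is 0.6 kcal/mol (so far does the span reach from its median); what the margin covers is the shift's spread among the counted steps, not a model's error; with 0.6 kcal/mol of margin on 0.8 kcal/mol, eight cases of ten share the sign of the shift, while its size runs from -1.3 kcal/mol to -0.2 kcal/mol. For the step at hand, 17.5 kcal/mol less 0.8 kcal/mol gives 16.7 kcal/mol, beside 16.3 kcal/mol computed in the SMD model of acetonitrile, so that 0.4 kcal/mol lies between the two, inside the margin; the barrier in the conductor-like model of acetonitrile, left as it is, lies 1.2 kcal/mol from the value computed in the SMD model of acetonitrile.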